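`CC(=O)[N-:6]/[N+:9](C)=[N:4]/C.C[CH:5]=[CH2:2]>>CC(=O)[N:6]1[N:9](C)[N:4](C)[CH2:2][C@@H:5]1C`

`CC(=O)[N-:6]/[N+:9](C)=[N:4]/C.COC(=O)[CH:5]=[CH2:2]>>COC(=O)[C@@H:5]1[N:6](C(C)=O)[N:9](C)[N:4](C)[CH2:2]1`

One class holds both reactions shown: taken from left to right as drawn, either one is a 1,3-dipolar cycloaddition of an azimine to an alkene.

Both reactions start from the same azimine, `C/[N:4]=[N+:9](\C)[N-:6]C(C)=O`, a chain of three nitrogen atoms: N6 carries an acetyl group and a formal negative charge, N9 carries a methyl group and a formal positive charge, and N4, joined to N9 by a double bond, carries a methyl group. Beside it on the left-hand side stands an alkene with the double bond C2-C5, in which C2 is a methylene end: `[CH2:2]=[CH:5]C` in the methyl member and `[CH2:2]=[CH:5]C(=O)OC` in the methoxycarbonyl member. The right-hand side holds one molecule, `CC(=O)[N:6]1[C@@H:5](C)[CH2:2][N:4](C)[N:9]1C` in the methyl member and `COC(=O)[C@H:5]1[CH2:2][N:4](C)[N:9](C)[N:6]1C(C)=O` in the methoxycarbonyl member, each built on a five-membered ring of N6, N9, N4, C2 and C5. In both members, two bonds form, N4-C2 and N6-C5. No bond breaks as drawn: N4-N9 drops to a single bond, C2-C5 drops to a single bond, and the formal charges on N6 and N9 are gone. The one group changed is the substituent on C5, a methyl group in the methyl member and a methoxycarbonyl group in the methoxycarbonyl member. On the left-hand side it stands on C5 as an alkene carbon; on the right-hand side it stands on C5 as a ring carbon bonded to N6, and on each side that is an atom whose bonds change.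

Which member has the lower, that is the more negative, reaction energy is said only for differences above 1.0 kcal/mol; both reaction energies are defined alike: the difference between the separate, relaxed molecules of the two sides, with the left-hand side subtracted; structures are not part of the comparison: reactants and products are the gas-phase ones in both media; only the medium changes; the reaction energies stay electronic and at B3LYP-D3(BJ)/def2-SVP.

Taken in the gas phase, the reaction energy is -50.4 kcal/mol in the methyl member's case and -48.4 kcal/mol in the methoxycarbonyl member's: the methyl member is lower in reaction energy by 2.0 kcal/mol.

In a conductor-like polarizable continuum model of toluene the methyl member shows a reaction energy of -47.6 kcal/mol, the methoxycarbonyl member one of -45.4 kcal/mol; the difference comes to 2.2 kcal/mol, and the lower value belongs to the methyl member.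

Subtracting the methyl member's reaction energy from the methoxycarbonyl member's gives the energy of a formal exchange: the methoxycarbonyl member's reaction forwards, the methyl member's backwards.

On going from the gas phase to the conductor-like model of toluene the reaction energy of the methyl member shifts by +2.8 kcal/mol, the one of the methoxycarbonyl member by +3.0 kcal/mol; the difference was +2.0 kcal/mol and becomes +2.2 kcal/mol: a change of 0.2 kcal/mol.

In this class, where 289 pairs of 214 reactions are counted, this change of medium shifts a reaction energy by 3.3 kcal/mol and the difference within a pair by 0.5 kcal/mol, median sizes; in eight pairs out of ten the difference changes by at most 0.9 kcal/mol; ranking is possible in the gas phase for 224 pairs: in the conductor-like model of toluene the ranking comes out the same in 207, opposite in none, too close to call in 17; that count includes this pair.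

Given a further pair from this class, take the difference as it stands in the gas phase and use that value in the conductor-like model of toluene: eight pairs out of ten stay within 0.9 kcal/mol; the ranking is kept in 207 of 224 ranked pairs; one reaction energy alone shifts by 3.3 kcal/mol in the median, at least double the 0.5 kcal/mol of a difference; what is measured is the change of medium, not the error of the continuum model.

For this pair the rule is off by 0.2 kcal/mol, a miss within the 0.9 kcal/mol that covers eight pairs in ten; and the methyl member keeps the lower reaction energy from the gas phase to the conductor-like model of toluene.

How often such an estimate holds was counted on some computed cases of the class; for further cases it may hold less often.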